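`CC(C)C[C:4]#[N+:8][N-:6][CH:7]=[CH2:1]`

Which bonds have to be made and broken among C4, N8, N6, C7 and C1 in `CC(C)C[C:4]#[N+:8][N-:6][CH:7]=[CH2:1]>>CC(C)C[C:4]1=[N:8][N:6]=[CH:7][CH2:1]1`, and how high is its barrier?

The step drawn here, read from left to right, is a 1,5-electrocyclisation of an N-vinyl nitrile imine.

Start with what has to be made: one new bond, C4-C1, between the two ends of a chain of five atoms. Nothing has to be broken outright, and every other change is a change of bond order between atoms that stay joined. To see those changes, read the reactant along its chain. C4 carries the isobutyl group, a methylene carbon leading on to a carbon with two methyl groups, and C4 itself has no hydrogen. C4 is triply bonded to N8, which bears the formal positive charge. N8 is singly bonded to N6, which bears the formal negative charge. N6 carries the vinyl group: C7, with one hydrogen, is doubly bonded to the terminal carbon C1, with two hydrogens. The isobutyl group is the one substituent on this chain, and neither nitrogen has a hydrogen.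

Now the changes, one bond at a time. C4-C1 forms. C7-C1 drops to a single bond. N6-C7 rises to a double bond. C4-N8, drawn triple in the reactant, is drawn double in the product. N6-N8 is drawn single on both sides. The product, `CC(C)C[C:4]1=[N:8][N:6]=[CH:7][CH2:1]1`, is a neutral five-membered ring with two neighbouring nitrogens, in which C1 is now a ring methylene bonded to C4, and C4 bears the isobutyl group.

Geometries from B3LYP-D3(BJ)/def2-SVP; on them electronic energies in the gas phase, barriers from the reactant at its lowest located minimum.

-1.0 kcal/mol: by so much this step's barrier moves from B3LYP-D3(BJ)/def2-SVP, 18.4 kcal/mol, to B3LYP-D3(BJ)/def2-TZVP, 17.4 kcal/mol.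

The class's own record, 99 steps computed alike: a median move of -1.2 kcal/mol, eight of ten from -1.5 kcal/mol to -0.8 kcal/mol: this step lies inside that span.

For a next step of this class computed alike: add the class's median to the barrier at B3LYP-D3(BJ)/def2-SVP and allow for 0.4 kcal/mol: in eight of ten or more of these steps the sum lay that near the barrier at B3LYP-D3(BJ)/def2-TZVP.

For this step too the sum came within the allowance: 17.2 kcal/mol, 0.2 kcal/mol from its barrier at B3LYP-D3(BJ)/def2-TZVP; taken as it is, the barrier at B3LYP-D3(BJ)/def2-SVP misses that at B3LYP-D3(BJ)/def2-TZVP by 1.0 kcal/mol; this step is one of the 99 steps counted.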